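Which bonds break, and which change their drawn order, when a five-membered ring gives up one ring carbon and its carbonyl oxygen as a separate molecule? The reactant `N#C[C:3]1=[C:5](Cl)[O:4][C:10](=[O:7])[C:6]1=[O:8]` has a cyano group on C3, a chlorine on C5, and carbonyl oxygens on two neighbouring ring carbons, O8 on C6 and O7 on C10; the product side is `N#C[C:3]([C:5](Cl)=[O:4])=[C:6]=[O:8]` beside `[C-:10]#[O+:7]`. The step drawn here, read from left to right, is a loss of carbon monoxide from a furan-2,3-dione to an alpha-oxoketene. The ring runs through C3, C5, O4, C10 and C6, and C10 is bonded to O4, C6 and O7. O4-C10 breaks and C10-C6 breaks. No pair of atoms that is unbonded in the reactant is bonded on the product side. C10 and O7 leave as carbon monoxide, where C10-O7 is drawn as a triple bond, with a negative formal charge on C10 and a positive one on O7; in the reactant the same bond is drawn double. The other product is an open chain. C3-C6 rises to a double bond, and C6 is now the middle carbon of the ketene unit, doubly bonded to C3 and to O8. C3-C5 drops to a single bond. O4-C5 rises to a double bond. C5, bonded to chlorine, O4 and C3, is now the carbon of an acid chloride group. Reaction energies are differences between the separate, relaxed molecules of the two sides; both levels are run on one set of geometries, from B3LYP-D3(BJ)/def2-SVP; all energies are electronic energies in the gas phase. This step's reaction energy is 11.3 kcal/mol at B3LYP-D3(BJ)/def2-SVP and 5.0 kcal/mol at ωB97M-V/def2-TZVP: a shift of -6.3 kcal/mol. Over 350 counted steps of this class, the shift has its median at -8.0 kcal/mol; -8.7 kcal/mol to -6.3 kcal/mol holds eight of ten; among those counted, this step lies at the upper end of that span. On a further step of the class, take 8.0 kcal/mol off the value at B3LYP-D3(BJ)/def2-SVP, and the result estimates that step's reaction energy at ωB97M-V/def2-TZVP; 1.7 kcal/mol is the margin (how far that span reaches from its median); such a margin covers the move from one level to the other and says nothing of the error left at the second. Applied to this step, the rule turns 11.3 kcal/mol into 3.3 kcal/mol (less 8.0 kcal/mol); at ωB97M-V/def2-TZVP the calculation gives 5.0 kcal/mol; the difference, 1.7 kcal/mol, is inside the margin.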